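Take the groups on the reacting atoms, as you see them drawn in `CCC[C@@:3]1(C)[CH2:1][C:7](=O)[O:8]1>>CCC[C:3](C)=[CH2:1].O=[C:7]=[O:8]`. What sits on C3? A methyl group and a propyl group, and beyond those C3 is bonded to two ring atoms, C1 and O8, so it carries four different neighbours and is a stereocentre as drawn. What sits on C1? Two hydrogens and nothing else: it is a plain methylene between C3 and C7. C7 carries the carbonyl oxygen outside the ring, an atom with no label of its own. O8 bears no substituent; it is the ring oxygen, joined to C3 and C7.

Now walk round the ring in the reactant, `CCC[C@@:3]1(C)[CH2:1][C:7](=O)[O:8]1`. You go from C3 to C1, from C1 to C7, from C7 to O8 and from O8 back to C3: three carbons and one oxygen, closed into a four-membered ring.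

The step drawn here, read from left to right, is a loss of carbon dioxide from a beta-lactone ([2+2] cycloreversion to an alkene).

What has to change to get from that ring to the products? Read the two sides against each other. On the right you find `[CH2:1]=[C:3](C)CCC`, an alkene in which C3 keeps its methyl and propyl groups and C1 keeps its two hydrogens. Beside it stands `O=[C:7]=[O:8]`, carbon dioxide, which holds C7, O8 and the carbonyl oxygen. Which bonds go? Two of them, on opposite sides of the ring: C1-C7 breaks and C3-O8 breaks. That leaves two fragments, with C3 and C1 in one and C7 and O8 in the other. And the two ring bonds that stay? C1-C3 rises to a double bond, and O8-C7 rises to a double bond. The carbonyl oxygen stays on C7. The stereocentre at C3 is gone on the right, where C3 has three neighbours: the methyl group, the propyl group and C1. Every hydrogen stays on the carbon that carries it in the reactant.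

Counted from the minimum at the reactant end of the path, the energies are electronic, at B3LYP-D3(BJ)/def2-SVP in the gas phase; how far a bond has come is measured by the share made of its change in Wiberg bond order from end to end of the path. This step's barrier is 33.3 kcal/mol and its reaction energy -10.3 kcal/mol. The saddle point in numbers: C1-C7 1.76 Å (bond order 0.59) and C3-O8 2.20 Å (bond order 0.16). The 142 steps of its class, computed alike, have a median of 59% for how far the two breaking bonds have come at the saddle point, and eight of ten lie between 57% and 60%; here it is 60% on the mean: this step lies at the upper edge of that span, within a point of its end. Halved at the median of their reaction energies, -14.7 kcal/mol, these steps show a median of 59% at the saddle points of the more downhill half and of 59% in the other half: within a point of each other: in this class the two halves do not part; this step is of the less downhill half. Its class beside two others computed alike, in the order of their median reaction energies; each gives that median and the median of how far the bonds have come at the saddle points: a 1,3-dipolar cycloaddition of an azomethine imine to an alkyne, 57 steps: -58.7 kcal/mol, 24%; this step's class, 142 steps: -14.7 kcal/mol, 59%; a loss of carbon monoxide from a pyrrole-2,3-dione to an imidoylketene, 49 steps: +39.7 kcal/mol, 75%. In 0 of every 100 steps of this step's class the bond that stands in C1-C7's place is further along at the saddle point than the one in C3-O8's, in 98 the other way round; in 2 the two are level or no call can be made; in this step C3-O8 is the further along. Eight of ten or more of the steps of this step's class keep within 2 points of its median; allow for as much on a next step of the class. At the more reliable ωB97M-V/def2-TZVP the median reaction energy for the loss of carbon monoxide from a pyrrole-2,3-dione to an imidoylketene would be about +31 kcal/mol in place of +39.7 kcal/mol.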